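`[CH2:6]=[N+:7]=[N-:3].C[Si](C)(C)[C:4](C)=[CH2:8]`

The ring in which everything happens has five atoms: C6, N7 and N3 from one partner, C8 and C4 from the other. The three-atom partner is `[CH2:6]=[N+:7]=[N-:3]`, a methylene end C6 joined to N7, which carries the formal positive charge, and then to the terminal N3, which carries the negative one. The two-atom partner is `C[Si](C)(C)[C:4](C)=[CH2:8]`, an alkene whose inner carbon C4 bears both a methyl group and the trimethylsilyl group, while C8 is a plain methylene end. The product `C[Si](C)(C)[C@@:4]1(C)[CH2:6][N:7]=[N:3][CH2:8]1` is a five-membered ring with a nitrogen-nitrogen double bond in it.

Reading the drawings against each other gives the list of changes. C6-C4 forms, which puts the carbon end of the three-atom partner on the substituted carbon of the alkene. N3-C8 forms, which puts the terminal nitrogen on the unsubstituted end. C6-N7 drops to a single bond, and C4-C8 drops to a single bond. C4 ends up with four neighbours: the silyl group, the methyl group, C6 and C8.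

That leaves the questions a drawing cannot settle. How high is the climb? Where on the way does the top lie? How do the two new bonds stand at the points along the way, given that one goes to a carbon with two substituents and the other to a bare methylene end?

Two conventions are needed for what comes next. On the bonds, by bond order is meant the Wiberg bond order in the IAO basis. On the energies, unless something else is named, an energy here is an electronic energy at B3LYP-D3(BJ)/def2-SVP in the gas phase, and a barrier is counted from the complex of the two partners.

Start at the reactant end of the path and look at the two gaps across which the new bonds have to close. In the calculation, 4% into the stretch of the path in which the bonds change, the electronic energy at B3LYP-D3(BJ)/def2-SVP in the gas phase stands at 9.5 kcal/mol above the complex of the two partners; C6-C4 is 2.71 Å long (bond order 0.06), N3-C8 is 2.60 Å long (0.06).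

The next thing to ask is where the top of the hill lies along this stretch. The computed path says that the transition state lies at 41% of the stretch of the path in which the bonds change, and judged by how far the bond changes have come, the transition state is early. What about the two new bonds there? According to the bond orders, at the transition state, C6-C4 and N3-C8 are about equally far along. As for the course of the whole change, along the path the bonds change in one stage.

Now move past the top, toward the product end, and look again at the same two distances and at the energy that goes with them. The calculation finds that 74% into the stretch of the path in which the bonds change, the electronic energy at B3LYP-D3(BJ)/def2-SVP in the gas phase stands at 3.0 kcal/mol above the complex of the two partners; C6-C4 is 1.86 Å long (bond order 0.79), N3-C8 is 1.93 Å long (0.72).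

What remains is the height of the hill itself, the number a chemist planning this cycloaddition asks for. The geometry's own method gives an 18.4 kcal/mol barrier in electronic energy above the complex of the two partners at B3LYP-D3(BJ)/def2-SVP in the gas phase. A second energy evaluation on the same geometries gives a 20.7 kcal/mol barrier in electronic energy above the complex of the two partners at ωB97M-V/def2-TZVP//B3LYP-D3(BJ)/def2-SVP in the gas phase.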